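Before any barrier, what can be read off the drawings? The diene is `C[C:7]([CH:2]=[CH2:3])=[CH2:9]` and the aldehyde is `CC(=O)OC[CH:8]=[O:4]`. A methyl group sits on the inner carbon C7, next to the terminal carbon C9, while the inner carbon C2, next to the other terminus C3, carries a hydrogen. The carbonyl carbon C8 bears an acetoxymethyl group and a hydrogen, and O4 is its double-bonded partner.

Which bonds must form? That depends on which end of the diene meets which end of the carbonyl group. One pairing is drawn in `C[C:7]([CH:2]=[CH2:3])=[CH2:9].CC(=O)OC[CH:8]=[O:4]>>CC(=O)OC[C@H:8]1[CH2:9][C:7](C)=[CH:2][CH2:3][O:4]1`: C9-C8 and C3-O4 form, and these are the paths named meta. The other is drawn in `C[C:7]([CH:2]=[CH2:3])=[CH2:9].CC(=O)OC[CH:8]=[O:4]>>CC(=O)OC[C@H:8]1[CH2:3][CH:2]=[C:7](C)[CH2:9][O:4]1`: C3-C8 and C9-O4 form, and these are the paths named para. In both pairings C2-C7 rises to a double bond, C3-C2 and C7-C9 drop to single bonds, and C8-O4 drops to a single bond. Does the fork stop there? Each pairing comes in an exo and an endo form, with acetoxymethyl as the reference group. Four paths share these starting structures, and at each transition state the reacting atoms form a ring of six atoms.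

What might one guess from the structures alone? The forecaster reasoned that polarization would decide the pairing. It reasoned that C8 would be the electron-poor end of the aldehyde and that O4 would be its electron-rich end. The forecaster thought that the methyl group on C7 would enrich C9 above C3. The forecaster expected that C8 would do best bonding to C9, and that both para paths should therefore sit above both meta paths. The forecaster argued that the acetoxymethyl group would offer no pi system on the reacting atom. It judged that the exo form of each pairing should have the lower barrier, and that this gap should be smaller than the gap between the pairings.

The level is ωB97M-V/def2-TZVP//B3LYP-D3(BJ)/def2-SVP in the gas phase, the energies are given in electronic energy and a barrier is counted from the separated molecules, unless something else is named. The blind forecast that the barriers would rise in the order the exo meta path, the endo meta path, the exo para path and the endo para path does not hold: in rising order of the barrier in electronic energy above the separated molecules at ωB97M-V/def2-TZVP//B3LYP-D3(BJ)/def2-SVP in the gas phase: the endo meta path, 22.8 kcal/mol; the endo para path, 24.8 kcal/mol, and the exo meta path, 25.1 kcal/mol, about the same; the exo para path, 26.8 kcal/mol.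

How wide is the whole spread? The four paths show a range of 4.0 kcal/mol between the lowest and the highest value of the barrier in electronic energy above the separated molecules at ωB97M-V/def2-TZVP//B3LYP-D3(BJ)/def2-SVP in the gas phase in the series. Take the two endo paths, which differ in the pairing alone. The barrier in electronic energy above the separated molecules at ωB97M-V/def2-TZVP//B3LYP-D3(BJ)/def2-SVP in the gas phase of the endo para path lies 2.0 kcal/mol above that of the endo meta path, and the endo meta path is favoured over the endo para path, of the paths computed. Now the two meta paths, which differ in exo and endo. The barrier in electronic energy above the separated molecules at ωB97M-V/def2-TZVP//B3LYP-D3(BJ)/def2-SVP in the gas phase of the exo meta path lies 2.3 kcal/mol above that of the endo meta path. And the exo para path beside the endo meta path? The barrier in electronic energy above the separated molecules at ωB97M-V/def2-TZVP//B3LYP-D3(BJ)/def2-SVP in the gas phase of the endo meta path lies 4.0 kcal/mol below that of the exo para path.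

Is the energy change of the whole reaction any different from path to path? In rising order of the reaction energy in electronic energy between the separate, relaxed molecules of the two sides at ωB97M-V/def2-TZVP//B3LYP-D3(BJ)/def2-SVP in the gas phase: the exo para path, -28.6 kcal/mol, and the endo meta path, -28.5 kcal/mol, and the exo meta path, -28.5 kcal/mol, and the endo para path, -28.4 kcal/mol, about the same.

What, then, do the saddle points look like? A definition comes in here: by bond order is meant the Wiberg bond order in the IAO basis, by charge the IAO charge, at B3LYP-D3(BJ)/def2-SVP. How far have the two new bonds come? For the meta pairing, the two forming bonds have made 39% of their change in bond order on average at the transition state of the exo meta path, and the two forming bonds have made 40% of their change in bond order on average at the transition state of the endo meta path. For the para pairing, the two forming bonds have made 42% of their change in bond order on average at the transition state of the exo para path, and the two forming bonds have made 41% of their change in bond order on average at the transition state of the endo para path. How evenly are the two bonds made? The meta pairing shows a synchronicity of 0.84 at the transition state of the exo meta path and a synchronicity of 0.82 at the transition state of the endo meta path. The para pairing shows a synchronicity of 0.85 at the transition state of the exo para path and a synchronicity of 0.84 at the transition state of the endo para path.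

Where along the path does each saddle point stand? The transition state of the exo meta path is early, while the transition state of the endo meta path is central. Next, the transition state of the exo para path is central, and the transition state of the endo para path is central.

Where does the charge sit in the two endo structures? On the carbonyl atoms the calculation finds a charge of 0.16 e on C8 at the transition state of the endo meta path and a charge of -0.46 e on O4. Beside them stand a charge of 0.16 e on C8 at the transition state of the endo para path and a charge of -0.45 e on O4. The diene termini carry a charge of -0.30 e on C9 at the transition state of the endo meta path and a charge of -0.14 e on C3. Their counterparts are a charge of -0.29 e on C3 at the transition state of the endo para path and a charge of -0.14 e on C9.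

A sceptic still asks how much hangs on the method. The geometry calculation has a barrier on the endo meta path of 16.6 kcal/mol in electronic energy above the separated molecules at B3LYP-D3(BJ)/def2-SVP in the gas phase. Beside it stands a barrier on the endo para path of 18.3 kcal/mol in electronic energy above the separated molecules at B3LYP-D3(BJ)/def2-SVP in the gas phase. Next comes a barrier on the exo meta path of 19.1 kcal/mol in electronic energy above the separated molecules at B3LYP-D3(BJ)/def2-SVP in the gas phase. Then comes a barrier on the exo para path of 19.3 kcal/mol in electronic energy above the separated molecules at B3LYP-D3(BJ)/def2-SVP in the gas phase.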